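Start at the reactant end of the path, before any bond has started to change. Two separate molecules stand there, and the reaction as drawn is `C/[N:9]=[N+:8](\C)[N-:4]c1cccc(F)c1.FC(F)(F)[C:3]#[CH:7]>>C[N:9]1[N:8](C)[N:4](c2cccc(F)c2)[C:3](C(F)(F)F)=[CH:7]1`.

The step drawn here, read from left to right, is a 1,3-dipolar cycloaddition of an azimine to an alkyne.

What is the first molecule? `C/[N:9]=[N+:8](\C)[N-:4]c1cccc(F)c1` is the azimine, a chain of three nitrogen atoms: N9, N8 and N4. N9 is double-bonded to N8, and N8 is single-bonded to N4. N8 carries the formal positive charge, N4 carries the formal negative charge, and N9 carries no formal charge.

What is the second molecule? `FC(F)(F)[C:3]#[CH:7]` is the alkyne, and its triple bond joins C3 to C7.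

Which atoms meet? The two ends of the nitrogen chain each take one carbon atom of the triple bond: N9 goes to C7, and N4 goes to C3. The middle atom, N8, gains no bond to carbon.

Which bonds form and which break? N9-C7 forms and N4-C3 forms, each in the same step, and each joins a nitrogen atom to a carbon atom. The drawing shows no bond that breaks. N9-N8 drops to a single bond. C7-C3 is a triple bond in the alkyne and a double bond in the product.

What comes out? `C[N:9]1[N:8](C)[N:4](c2cccc(F)c2)[C:3](C(F)(F)F)=[CH:7]1` is a ring of five atoms as drawn, with three nitrogen atoms in a row and two carbon atoms joined by a double bond. The drawing of this product has no formal charges.

Which groups sit at the reacting atoms? N9 bears a methyl group, and so does its neighbour N8. N4 bears a phenyl ring with one fluorine atom meta to the ring carbon bonded to N4. C3 bears the trifluoromethyl group. C7 bears a hydrogen atom and no other group. The carbon with the trifluoromethyl group thus ends up bonded to the nitrogen with the phenyl ring, and the carbon with the hydrogen atom ends up bonded to a nitrogen with a methyl group.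

What shape do the reacting atoms take at the saddle point? N9, N8, N4, C3 and C7 form a ring of five atoms there.

Energies are electronic, at B3LYP-D3(BJ)/def2-SVP in the gas phase, counted from the complex of the two partners; how far a bond has come means the share made of its change in Wiberg bond order between the path's two ends. The step has a barrier of 14.2 kcal/mol and a reaction energy of -60.4 kcal/mol. The saddle point in numbers: N9-C7 2.00 Å (bond order 0.40) and N4-C3 2.34 Å (bond order 0.24). At the saddle point the two forming bonds have come 29% of their way on the mean; its class, 158 steps computed alike, has a median of 30%, with eight of ten from 28% to 32%: this step lies at the lower edge of that span, within a point of its end. Of these steps the half with a reaction energy of -51.5 kcal/mol or under has its saddle points at a median of 29%, the other half at 30%: within a point of each other: in this class the two halves do not part; this step is of the more downhill half. Three classes, computed alike and ordered by their median reaction energies, each with that median and, behind it, the median of how far the bonds have come at its saddle points: this step's class, 158 steps: -51.5 kcal/mol, 30%; a propargyl Claisen-type [3,3]-sigmatropic rearrangement to an allene, 120 steps: -24.9 kcal/mol, 38%; a Cope rearrangement, 509 steps: -2.0 kcal/mol, 49%. On a next step of this step's class allow for 2 points to either side of the class's median: eight of ten or more of its steps lie within that.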